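The structures as drawn, `[N:4](C)([C@@]12C[C@]3(C[C@@H](C1)c1ccccc1[C@@H](C2)C3)C)C.[CH3:7][Br:1]>>c1cccc2[C@H]3C[C@@]4(C[C@@](C[C@H](c21)C4)(C3)C)[N+:4](C)([CH3:7])C.[Br-:1]`, place three carbon groups on N4 in the substrate: two methyl groups and a carbon of the polycyclic framework, and that framework carbon bears no hydrogen. The same framework holds a benzene ring and, on another ring carbon, one further methyl group. In the bromomethane, C7 carries three hydrogens and Br1. The step is a displacement of halide from an alkyl halide by a tertiary amine. Two bonds change: N4-C7 forms and C7-Br1 breaks. On the product side N4 bears four carbon groups and a positive formal charge, and Br1 stands alone as the bromide anion. The framework is drawn the same on both sides.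

Throughout this discussion, GFN2-xTB provided charges and Wiberg bond orders. Three questions are open for this one case. What do the two changing bonds look like at the transition state, which partner gives electrons, and what is the barrier?

Two lengths frame the comparison, C7-Br1 measuring 1.94 Å at the path's reactant end and N4-C7 measuring 1.50 Å at the path's product end. The saddle-point structure has N4-C7 measuring 1.95 Å and C7-Br1 at 2.48 Å at the saddle point. The computed structure also carries an N4-C7 bond order of 0.40 and a C7-Br1 bond order of 0.54. Which partner, then, gives electrons? The substrate has given up charge at the saddle point, and the bromomethane has taken up charge at the saddle point.

The remaining question concerns energy. Behind energies and structures stands a neural network potential, OrbMol v2. In this discussion, the zero is the isolated molecules, with gas-phase electronic energy, save where noted. How high is the step? The calculation yields a barrier of 22.7 kcal/mol. The path started from a single starting conformer. The potential approximates ωB97M-V/def2-TZVPD.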